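`COC(=O)[C:7]1=[C:8](C(=O)N(C)C)[C@@H:2]2O[C@H:5]1[CH:6]=[CH:1]2`

Two carbonyl groups sit on the ring carbons C7 and C8 of the reactant in `COC(=O)[C:7]1=[C:8](C(=O)N(C)C)[C@@H:2]2O[C@H:5]1[CH:6]=[CH:1]2>>COC(=O)[c:7]1[c:8](C(=O)N(C)C)[cH:2]o[cH:5]1.[CH:1]#[CH:6]`: a methyl ester group on C7 and a dimethylamide group on C8. As drawn, from left to right, this step is a retro-Diels-Alder loss of an alkyne from a 7-oxanorbornadiene to a furan. The reactant, `COC(=O)[C:7]1=[C:8](C(=O)N(C)C)[C@H:2]2[CH:1]=[CH:6][C@@H:5]1O2`, is a bicycle of seven ring atoms, six carbons and one oxygen. The oxygen bridges the carbons C2 and C5, and each of these two bridgeheads carries one hydrogen and is drawn as a stereocentre. Two-carbon bridges also span C2 and C5: one is made of the substituted carbons C8 and C7, joined by a double bond, and the other of the unsubstituted carbons C1 and C6, joined by a second double bond and carrying one hydrogen each. C2 stands next to the amide-bearing carbon and C5 next to the ester-bearing carbon, which makes the two bridgeheads different as drawn. On the product side, C2-C1 breaks and C5-C6 breaks. Atoms that were unbonded on the left stay unbonded on the right, and every other change is one of bond order. C6-C1 rises to a triple bond, and C1 and C6 leave as ethyne, `C#C`. The other five ring atoms make up the furan `COC(=O)[c:7]1[cH:5]o[cH:2][c:8]1C(=O)N(C)C`, where C2-C8 rises to a double bond, C7-C5 rises to a double bond and C8-C7 drops to a single bond. Neither C2 nor C5 bears a stereo mark in the furan. The geometries, the harmonic frequencies and the energies all come from one level, B3LYP-D3(BJ)/def2-SVP in the gas phase; both reaction energies are differences between the separate, relaxed molecules of the two sides, product side less reactant side; in this class one molecule becomes two; each species counts as an ideal gas at 1 atm, 298.15 K. This step's reaction energy is 19.1 kcal/mol in electronic energy and 3.7 kcal/mol in free energy: a correction of -15.4 kcal/mol. By itself the entropy term is -12.6 kcal/mol: each of the two products has translation and rotation of its own, where the one reactant had a single share; the remaining -2.8 kcal/mol of the correction comes from zero-point energy and thermal enthalpy. Over 8,144 computed steps of every class in which one molecule becomes two (up to 24 non-hydrogen atoms), -15.1 kcal/mol is the median correction, and from -17.1 kcal/mol to -13.3 kcal/mol lie four in five; where no class is known, take 15.1 kcal/mol off the electronic reaction energy and keep a margin of 2.0 kcal/mol. The margin is too narrow for some kinds of splitting, though, which take off about 18 kcal/mol. Among 242 counted steps of this class the median correction is -15.6 kcal/mol; -17.3 kcal/mol to -14.8 kcal/mol holds four in five; the step told here stands inside that range. To estimate the reaction energy in free energy of a further step of this class, take 15.6 kcal/mol off its electronic reaction energy and allow 1.7 kcal/mol (how far that range reaches from its median); a margin here is on the correction alone, not on the reaction energy's own accuracy. For this step the count of molecules alone leads to 4.0 kcal/mol, the calculation to 3.7 kcal/mol: a gap of 0.3 kcal/mol, inside the count's margin of 2.0 kcal/mol. By the class's rule the estimate is 19.1 kcal/mol less 15.6 kcal/mol, or 3.5 kcal/mol: a gap of 0.2 kcal/mol to the computed 3.7 kcal/mol, inside that rule's margin of 1.7 kcal/mol; here the class's rule comes nearer.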